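I start with what is drawn: `CC(C)(C)[C@@H:9]1[O:1][C:5](=O)[C:8]1(C)C`. The ring has four atoms. C9 carries a tert-butyl group and a hydrogen. C8, its neighbour, carries two methyl groups. C5 is the carbonyl carbon, and O1 joins it to C9. I see two ways to take this ring apart across its middle, and I write both down.

One way is `CC(C)(C)[C@@H:9]1[O:1][C:5](=O)[C:8]1(C)C>>CC(C)(C)[CH:9]=[O:1].C[C:8](C)=[C:5]=O`. It breaks C8-C9 and O1-C5. On this path C8-C5 rises to a double bond and C9-O1 rises to a double bond. The products are the ketene `CC(C)=C=O` and the aldehyde `CC(C)(C)C=O`.

The other way is `CC(C)(C)[C@@H:9]1[O:1][C:5](=O)[C:8]1(C)C>>CC(C)(C)[CH:9]=[C:8](C)C.O=[C:5]=[O:1]`. It breaks C8-C5 and C9-O1. On this path C8-C9 rises to a double bond and O1-C5 rises to a double bond. The products are the alkene `CC(C)=CC(C)(C)C` and carbon dioxide `O=C=O`. Each ring bond that breaks on one path rises to a double bond on the other. That is the fork, and I fix it here.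

Next comes what a forecaster would make of these structures. The forecaster reasoned that the carbon dioxide path would release a very stable linear molecule. It thought that the tert-butyl group on C9 would support positive charge there. The forecaster argued that the two methyl groups on C8 would give a well substituted, stable double bond. For the ketene path it expected a strong carbon-carbon single bond to be broken. The forecaster judged that the ketene would be a high-energy product. It thought that this transition state would lack the charge stabilization of the other path. The forecaster expected that the loss of carbon dioxide path would have the lower barrier, and it guessed a size for the gap.

Now the energies: energies are given in electronic energy at ωB97M-V/def2-TZVP//B3LYP-D3(BJ)/def2-SVP in the gas phase, unless something else is named, and a barrier is counted from the reactant at its lowest located minimum. The blind forecast that the loss of carbon dioxide path would have the lower barrier holds: the barrier in electronic energy above the reactant at its lowest located minimum at ωB97M-V/def2-TZVP//B3LYP-D3(BJ)/def2-SVP in the gas phase on the loss of carbon dioxide path, 40.8 kcal/mol, is lower than that on the loss of a ketene path, 59.7 kcal/mol. Turning to the size of the margin, the blind forecast of 8.0 kcal/mol for the gap by which the loss of carbon dioxide path would lie below the other, both barriers taken in electronic energy above the reactant at its lowest located minimum at ωB97M-V/def2-TZVP//B3LYP-D3(BJ)/def2-SVP in the gas phase, came out 10.9 kcal/mol too small.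

I want the geometry of each saddle point next. By bond order is meant the Wiberg bond order in the IAO basis, by charge the IAO charge, at B3LYP-D3(BJ)/def2-SVP. I take the ketene path. Its saddle point has C8-C9 at 2.25 Å and O1-C5 at 1.90 Å at the transition state of the loss of a ketene path. O1-C5 and C8-C9 are about equally far along at the transition state of the loss of a ketene path. The transition state of the loss of a ketene path is late.

I move to the other path. Its saddle point has C8-C5 at 1.78 Å and C9-O1 at 2.18 Å at the transition state of the loss of carbon dioxide path. At the transition state of the loss of carbon dioxide path, C8-C5 is less advanced than C9-O1. The transition state of the loss of carbon dioxide path is central.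

Now I set the two barriers side by side. In the calculation, the barrier in electronic energy above the reactant at its lowest located minimum at ωB97M-V/def2-TZVP//B3LYP-D3(BJ)/def2-SVP in the gas phase of the loss of carbon dioxide path lies 18.9 kcal/mol below that of the loss of a ketene path. I can state the result plainly: the loss of carbon dioxide path is favoured over the loss of a ketene path, of the paths computed. I check the geometry level as well, with its own pair of barriers: the barrier in electronic energy above the reactant at its lowest located minimum at B3LYP-D3(BJ)/def2-SVP in the gas phase on the loss of carbon dioxide path, 36.1 kcal/mol, is lower than that on the loss of a ketene path, 55.2 kcal/mol. Then I look at the two product sides. The reaction energy in electronic energy between the separate, relaxed molecules of the two sides at ωB97M-V/def2-TZVP//B3LYP-D3(BJ)/def2-SVP in the gas phase on the loss of carbon dioxide path, -6.1 kcal/mol, is lower than that on the loss of a ketene path, 33.2 kcal/mol.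

That leaves the charges at the two saddle points, and I go through them atom by atom. At the carbonyl carbon, the charge on C5 at the transition state of the loss of a ketene path, 0.46 e, is more negative than that at the transition state of the loss of carbon dioxide path, 0.57 e. At the ring oxygen, the charge on O1 at the transition state of the loss of carbon dioxide path, -0.53 e, is more negative than that at the transition state of the loss of a ketene path, -0.47 e. At the carbon with the two methyl groups, the charge on C8 at the transition state of the loss of carbon dioxide path, -0.06 e, is more positive than that at the transition state of the loss of a ketene path, -0.14 e. Does the charge on C8 at the transition state go along with the barrier here?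

In this pair the lower barrier in electronic energy above the reactant at its lowest located minimum at ωB97M-V/def2-TZVP//B3LYP-D3(BJ)/def2-SVP in the gas phase goes with the less negative charge on C8 at the transition state.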